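How high is the barrier of `F/[C:3]([CH:6]=[CH2:9])=[CH:2]/[CH3:1]>>F/[C:3](=[CH:6]/[CH3:9])[CH:2]=[CH2:1]`, and how far can one get from the structures alone?

The forecaster pictured H1 leaving C1 and landing on C9 while the double bonds slid along the chain. Before we follow that thought, read the drawing with me. C1 is a methyl carbon bonded to C2. C2 is double-bonded to C3, and C3 carries the fluorine. C3 is bonded to C6, and C6 is double-bonded to the terminal carbon C9. The chain runs C1, C2, C3, C6, C9, with the fluorine on its middle carbon. On the right-hand side the former H1 sits on C9, and C1 is now the methylene end. The bond H1-C9 forms and the bond H1-C1 breaks. C1-C2 rises to a double bond, and so does C3-C6. C2-C3 drops to a single bond, and so does C6-C9.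

The step drawn here, read from left to right, is a [1,5]-sigmatropic hydrogen shift. The molecules on the two sides of this step are the same, though atoms have changed places: the step is degenerate.

Now follow the forecaster's reasoning. The forecaster argued that the shift would merely exchange which end carries the methyl group. It concluded that the reaction would be thermoneutral. The forecaster inferred that the transition state would then be symmetric, with the hydrogen equidistant from C1 and C9. That reasoning would place the transition state exactly central. Both partial carbon-hydrogen bonds were expected to stretch to one common length. The forecaster judged that length to be typical of a hydrogen shared between two carbons in a cyclic array.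

The barrier called for a separate line of thought. The forecaster argued that a carbon-hydrogen bond would have to be partly broken. It reasoned that the chain would have to bend into a cisoid, cyclic arrangement. The forecaster thought that the fluorine on C3 would take no direct part in making or breaking bonds. Its inductive pull and lone-pair donation should change the barrier only slightly, perhaps with a slight lowering. The forecaster assumed that the lowest reactant minimum would be the extended transoid form. It expected the move to the cisoid geometry to add free energy, and it expected the entropy loss in the tight cyclic structure to add more. The forecaster concluded with one figure for the free-energy barrier.

Now let us see what the calculation gives, beginning with the geometry. You already know which two bonds to watch.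

The carbon-hydrogen bond that must break begins as H1-C1 at 1.10 Å at the reactant end of the path. Next in the calculation comes H1-C1 at 1.44 Å at the transition state. The forecast of 1.45 Å for H1-C1 turned out 0.01 Å too long, which counts as a hit. Toward the far end of the chain, the calculation has H1-C9 at 1.44 Å. On this bond, the forecast of 1.45 Å for H1-C9 turned out 0.01 Å too long, which counts as a hit. The step closes with H1-C9 at 1.10 Å at the product end of the path.

Lengths are one view of the bonds, and electron counts are another. For what comes next, by bond order is meant the Wiberg bond order in the IAO basis, by charge the IAO charge, at B3LYP-D3(BJ)/def2-SVP. The migrating hydrogen carries a charge of 0.14 e on H1 at the reactant end of the path and a charge of 0.14 e on H1 at the transition state. The carbon it leaves has a charge of -0.39 e on C1 at the reactant end of the path and a charge of -0.34 e on C1 at the transition state. The carbon it reaches has a charge of -0.28 e on C9 at the reactant end of the path and a charge of -0.34 e on C9 at the transition state.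

Look now at the bonds themselves. The two bonds to the hydrogen show a bond order of 0.47 for H1-C1 and a bond order of 0.47 for H1-C9. On the side of C1, the chain has a bond order of 1.39 for C1-C2 and a bond order of 1.41 for C2-C3. On the side of C9, it has a bond order of 1.38 for C6-C9 and a bond order of 1.41 for C3-C6.

You can also ask how far each bond has come. H1-C1 has covered 51% of the way to its product bond order, and H1-C9 has covered 49% of the way to its product bond order. The two forming and breaking bonds have made 50% of their change in bond order on average. As for the look of the saddle point, the blind forecast that the transition state would be central holds: the transition state is central. The path has a single stage.

That leaves the height you asked about. To read the energies you need one convention: unless the sentence names something else, read every energy as free energy (harmonic, 1 M) at ωB97M-V/def2-TZVP on geometries from B3LYP-D3(BJ)/def2-SVP in the gas phase and every barrier as measured from the reactant at its lowest located minimum. The two ends of the step come out with a 0.0 kcal/mol reaction energy between the reactant and the product, each at its lowest located minimum, in free energy (harmonic, 1 M) at ωB97M-V/def2-TZVP//B3LYP-D3(BJ)/def2-SVP in the gas phase. The climb itself comes to a barrier of 38.5 kcal/mol above the reactant at its lowest located minimum, in free energy (harmonic, 1 M) at ωB97M-V/def2-TZVP//B3LYP-D3(BJ)/def2-SVP in the gas phase. The blind forecast of 36.0 kcal/mol for the barrier in free energy (harmonic, 1 M) above the reactant at its lowest located minimum at ωB97M-V/def2-TZVP//B3LYP-D3(BJ)/def2-SVP in the gas phase turned out 2.5 kcal/mol too low.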